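In `C=[CH:1][N:7](N)C[C:6](O)=[CH2:3]>>C=[CH:1][CH2:3][C:6]1(O)C[N:7]1N`, two bonds have to be made, C1-C3 and N7-C6, and one has to be broken, N7-C1. In this step a carbon-carbon bond forms, a carbon-nitrogen bond forms, a carbon-nitrogen bond breaks and a carbon-carbon double bond becomes a single bond; the steps of its class, steps that start from one molecule, taken from two public data sets and computed anew, all share this pattern of bonds between the same elements. For the class it counts which bonds change and which of them share an atom, nothing else in the molecule; no member has more than 10 non-hydrogen atoms.

What is the starting molecule? It is an open chain built around N7. This nitrogen bears three groups: an amino group, a vinyl group attached through C1, and a methylene carbon that links it to C6. C6 carries a hydroxyl group and is doubly bonded to the terminal carbon C3. That end of the chain is an enol.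

Which atoms exchange partners? N7 gives up C1 and takes C6, while C1 takes C3. C6-C3 drops to a single bond. At the saddle point C1, C3, C6 and N7 form a ring of four atoms.

What is new in the product? It contains a three-membered ring made of N7, C6 and the methylene carbon of the chain. In this ring, N7 bears the amino group and C6 bears the hydroxyl group and C3. C3 is now a methylene carbon bonded to C1, and these two atoms and the terminal vinyl carbon make up an allyl group on C6.

Geometries from B3LYP-D3(BJ)/def2-SVP; on them electronic energies in the gas phase, barriers from the minimum at the reactant end of the path. +1.2 kcal/mol: by so much this step's barrier moves from B3LYP-D3(BJ)/def2-SVP, 82.3 kcal/mol, to ωB97M-V/def2-TZVP, 83.5 kcal/mol. The class's own record, 182 steps computed alike: a median move of -1.7 kcal/mol, eight of ten from -3.8 kcal/mol to +2.4 kcal/mol: this step lies inside that span. The class's median move, -1.7 kcal/mol, is smaller than the allowance, so it is the allowance that counts; what carries over to a next step computed alike is the barrier at B3LYP-D3(BJ)/def2-SVP plus the class's median, with an allowance of 4.1 kcal/mol, as an estimate of the barrier at ωB97M-V/def2-TZVP: in the class itself that held for eight of ten or more of the steps. Taken as it is, this step's barrier at B3LYP-D3(BJ)/def2-SVP misses the one at ωB97M-V/def2-TZVP by 1.2 kcal/mol; with the median added the sum reads 80.6 kcal/mol and misses by 2.9 kcal/mol: within the allowance; on this step the median added makes the miss larger, not smaller. The 182 steps counted include this step.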